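In `N[CH:4]=[O:5].NNC[CH3:9]>>NNC[CH2:9][CH:4](N)[OH:5]`, the carbon C4 of formamide carries an amino group, one hydrogen and the doubly bonded O5. On the other side, C9 of ethylhydrazine is the methyl carbon at the end of the chain: it holds three hydrogens, H9 among them, and its one carbon neighbour is a methylene group. That methylene group is joined to the inner nitrogen of the hydrazine unit, which has one hydrogen of its own and a terminal amino group beyond it. By its class are meant the steps of two public data sets, computed anew, that share its pattern of bonds formed, broken and changed in order between the same elements.

Two molecules enter this step and one comes out. Formamide takes part through C4 and O5, the two ends of its carbon-oxygen double bond. Ethylhydrazine takes part through C9 and H9, the two ends of one of the bonds at its methyl carbon. Four bonds change in the same step. C9-H9 breaks, and H9 ends up on oxygen, where the new bond O5-H9 forms. C9 and C4 join, and the new bond C4-C9 forms. C4-O5 drops to a single bond. At the saddle point the reacting atoms form a ring of four atoms, running from C4 to O5, on to H9, on to C9 and back to C4. The amino group and the hydrogen on C4 stay where they are drawn, as do the other two hydrogens on C9 and the whole hydrazine unit. The product has a chain of three carbons with the hydrazine unit at one end. C4 stands at the other end and now bears a hydroxyl group and an amino group side by side, along with its hydrogen and C9. C9 has become a methylene group.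

Geometries from B3LYP-D3(BJ)/def2-SVP; on them electronic energies in the gas phase, barriers from the separated molecules. At B3LYP/def2-SVP this step's barrier is 76.4 kcal/mol, at B3LYP-D3(BJ)/def2-SVP 72.0 kcal/mol: a move by -4.4 kcal/mol. Its class, 89 steps computed alike, has a median of -4.8 kcal/mol for that change, with eight of ten from -6.6 kcal/mol to -3.8 kcal/mol: this step lies inside that span. For a next step of this class computed alike: add the class's median to the barrier at B3LYP/def2-SVP and allow for 1.8 kcal/mol: in eight of ten or more of these steps the sum lay that near the barrier at B3LYP-D3(BJ)/def2-SVP. For this step the sum is 71.6 kcal/mol and the barrier at B3LYP-D3(BJ)/def2-SVP 72.0 kcal/mol: 0.4 kcal/mol apart, within the allowance; taken as it is, the barrier at B3LYP/def2-SVP misses that at B3LYP-D3(BJ)/def2-SVP by 4.4 kcal/mol; this step is one of the 89 steps counted.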